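A: Start with the groups on the reacting atoms: `CC(C)(C)c1cc[c:2]([O:7]/[CH:3]=[N:1]/C)nc1>>CC(C)(C)c1cc[c:2]([N:1](C)[CH:3]=[O:7])nc1`. C2 is a ring carbon of a pyridine, next to the ring nitrogen, and it carries O7. O7 is joined to C3, which has one hydrogen and a double bond to N1. N1 carries a methyl group, and a tert-butyl group stands on the ring para to C2.

B: Which bonds have to change?

A: C2-N1 forms and C2-O7 breaks. O7-C3 rises to a double bond, and C3-N1 drops to a single bond.

A: As drawn, from left to right, this step is a Chapman rearrangement.

B: What would one expect from these structures alone?

A: The forecaster pictured a cyclic transition state with N1, C3, O7 and C2 all bound at once. It reasoned that the ring nitrogen should take up negative charge as N1 adds to C2. The forecaster thought that the awkward geometry would still give poor overlap for the new bond.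

B: And the direction of the step?

A: The forecaster expected it to run clearly downhill. It reasoned that an amide should be much better stabilised than an imidate, and that a strong nitrogen-aryl bond should replace the oxygen-aryl bond.

B: Then how high is the saddle point?

A: For the energies from here on, unless something else is named, barriers are counted from the reactant at its lowest located minimum and given in electronic energy, in the gas phase, at ωB97M-V/def2-TZVP//B3LYP-D3(BJ)/def2-SVP. The calculation finds a 40.4 kcal/mol barrier at ωB97M-V/def2-TZVP//B3LYP-D3(BJ)/def2-SVP in the gas phase, in electronic energy, above the reactant at its lowest located minimum. The blind forecast of 33.0 kcal/mol for the barrier in electronic energy above the reactant at its lowest located minimum at ωB97M-V/def2-TZVP//B3LYP-D3(BJ)/def2-SVP in the gas phase turned out 7.4 kcal/mol too low.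

B: What do other levels give on the same geometries?

A: With the saddle point and the minima on both sides kept as optimised at B3LYP-D3(BJ)/def2-SVP, the barrier in electronic energy above the reactant at its lowest located minimum in the gas phase comes to 40.5 kcal/mol at B3LYP-D3(BJ)/def2-SVP, 40.6 kcal/mol at B3LYP-D3(BJ)/6-31G(d), 43.1 kcal/mol at M06-2X/6-311+G(d,p), 39.7 kcal/mol at PBE0-D3(BJ)/def2-SVP and 40.4 kcal/mol at ωB97M-V/def2-TZVP.

B: Taken one at a time against the geometry's own level?

A: With B3LYP-D3(BJ)/def2-SVP as the reference, B3LYP-D3(BJ)/6-31G(d)//B3LYP-D3(BJ)/def2-SVP moves the barrier, counted from the reactant at its lowest located minimum, by no more than 0.1 kcal/mol, in electronic energy in the gas phase: the two values count as about the same. Next, with B3LYP-D3(BJ)/def2-SVP as the reference, PBE0-D3(BJ)/def2-SVP//B3LYP-D3(BJ)/def2-SVP moves the barrier, counted from the reactant at its lowest located minimum, by no more than 0.8 kcal/mol, in electronic energy in the gas phase: the two values count as about the same.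

B: And the remaining one?

A: With B3LYP-D3(BJ)/def2-SVP as the reference, M06-2X/6-311+G(d,p)//B3LYP-D3(BJ)/def2-SVP gives a barrier, counted from the reactant at its lowest located minimum, that is 2.6 kcal/mol higher, in electronic energy in the gas phase.

B: What happens with a continuum around the molecule?

A: The barrier, counted from the reactant at its lowest located minimum, falls by 1.5 kcal/mol on the way from the gas phase into the SMD (solvation model based on density) continuum model of toluene, at B3LYP-D3(BJ)/def2-SVP, in electronic energy. In the other solvent, the barrier, counted from the reactant at its lowest located minimum, falls by 2.0 kcal/mol on the way from the gas phase into a conductor-like polarizable continuum model of acetonitrile, at B3LYP-D3(BJ)/def2-SVP, in electronic energy. Likewise, the barrier, counted from the reactant at its lowest located minimum, falls by 2.5 kcal/mol on the way from the gas phase into the SMD (solvation model based on density) continuum model of acetonitrile, at B3LYP-D3(BJ)/def2-SVP, in electronic energy.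

B: Where does the step lead?

A: The path ends with a reaction energy of -24.8 kcal/mol at B3LYP-D3(BJ)/def2-SVP in the gas phase, in electronic energy, between the minima at the two ends of the path. The same path shows a reaction energy of -20.7 kcal/mol at ωB97M-V/def2-TZVP//B3LYP-D3(BJ)/def2-SVP in the gas phase, in electronic energy, between the minima at the two ends of the path. The step comes to a reaction energy of -22.2 kcal/mol at ωB97M-V/def2-TZVP//B3LYP-D3(BJ)/def2-SVP in the gas phase, in electronic energy, between the reactant and the product, each at its lowest located minimum. The blind forecast of -15.0 kcal/mol for the reaction energy in electronic energy between the reactant and the product, each at its lowest located minimum at ωB97M-V/def2-TZVP//B3LYP-D3(BJ)/def2-SVP in the gas phase turned out 7.2 kcal/mol too high.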